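In `[CH3:6][OH:1].N#Cc1cccc(C[CH:5]=[O:7])c1>>[CH2:6]=[O:1].N#Cc1cccc(C[CH2:5][OH:7])c1` four bonds have to change: H6-C5 and H1-O7 form, and H6-C6 and O1-H1 break. H6 passes from C6 to C5, and H1 passes from O1 to O7. As drawn, from left to right, this step is an uncatalysed transfer of two hydrogens from an alcohol to a carbonyl group. In the drawn structures, C6-O1 rises to a double bond and C5-O7 drops to a single bond. C5 is joined through a methylene group to the benzene ring, and that ring carries the cyano group; the bonds of this part of the molecule keep their drawn form on both sides.

How high does the saddle point stand over the two reactants? Which number answers that question, once the kind of energy is changed? And what becomes of the answer under another level of theory or another medium?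

Here the level is ωB97M-V/def2-TZVP//B3LYP-D3(BJ)/def2-SVP in the gas phase, energies are told in electronic energy and a barrier is measured from the separated molecules, save where something else is named. On that footing the step faces a 29.2 kcal/mol barrier at ωB97M-V/def2-TZVP//B3LYP-D3(BJ)/def2-SVP in the gas phase, in electronic energy, above the separated molecules.

The kinds of energy can now be taken one after another. Zero-point energy brings a 27.2 kcal/mol barrier at ωB97M-V/def2-TZVP//B3LYP-D3(BJ)/def2-SVP in the gas phase, in electronic energy with zero-point energy, above the separated molecules. Enthalpy brings a 25.9 kcal/mol barrier at ωB97M-V/def2-TZVP//B3LYP-D3(BJ)/def2-SVP in the gas phase, in enthalpy, above the separated molecules.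

The free energy of activation is the free energy of the transition state minus that of the reactants, each taken at the same temperature and standard state.

The step now shows a 39.4 kcal/mol barrier at ωB97M-V/def2-TZVP//B3LYP-D3(BJ)/def2-SVP in the gas phase, in free energy (harmonic, 1 atm), above the separated molecules. The treatment of the low modes gives a 39.8 kcal/mol barrier at ωB97M-V/def2-TZVP//B3LYP-D3(BJ)/def2-SVP in the gas phase, in free energy (low modes after Grimme, 1 atm), above the separated molecules. With the other standard state, the harmonic treatment gives a 37.5 kcal/mol barrier at ωB97M-V/def2-TZVP//B3LYP-D3(BJ)/def2-SVP in the gas phase, in free energy (harmonic, 1 M), above the separated molecules, and the low-mode treatment gives a 37.9 kcal/mol barrier at ωB97M-V/def2-TZVP//B3LYP-D3(BJ)/def2-SVP in the gas phase, in free energy (low modes after Grimme, 1 M), above the separated molecules.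

Then comes the level of theory. Level after level on the same structures (the saddle point and the minima on both sides, from B3LYP-D3(BJ)/def2-SVP), the barrier in electronic energy above the separated molecules in the gas phase reads 19.6 kcal/mol at B3LYP-D3(BJ)/def2-SVP, 28.7 kcal/mol at B3LYP/6-31G(d), 25.3 kcal/mol at B3LYP-D3(BJ)/def2-TZVP, 27.6 kcal/mol at M06-2X/def2-TZVP and 29.2 kcal/mol at ωB97M-V/def2-TZVP. Each of these can be set beside the level of the geometry. Set against B3LYP-D3(BJ)/def2-SVP, B3LYP/6-31G(d)//B3LYP-D3(BJ)/def2-SVP raises the barrier, counted from the separated molecules, by 9.1 kcal/mol; both barriers are in electronic energy in the gas phase. Staying with the same functional, set against B3LYP-D3(BJ)/def2-SVP, B3LYP-D3(BJ)/def2-TZVP//B3LYP-D3(BJ)/def2-SVP raises the barrier, counted from the separated molecules, by 5.7 kcal/mol; both barriers are in electronic energy in the gas phase. Turning to another functional, set against B3LYP-D3(BJ)/def2-SVP, M06-2X/def2-TZVP//B3LYP-D3(BJ)/def2-SVP raises the barrier, counted from the separated molecules, by 8.0 kcal/mol; both barriers are in electronic energy in the gas phase.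

The continuum media come last. At B3LYP-D3(BJ)/def2-SVP, in electronic energy, a conductor-like polarizable continuum model of acetonitrile in place of the gas phase raises the barrier, counted from the separated molecules, by 3.1 kcal/mol, and at B3LYP-D3(BJ)/def2-SVP, in electronic energy, the SMD (solvation model based on density) continuum model of acetonitrile in place of the gas phase raises the barrier, counted from the separated molecules, by 2.2 kcal/mol. At B3LYP-D3(BJ)/def2-SVP, in electronic energy, a conductor-like polarizable continuum model of toluene in place of the gas phase raises the barrier, counted from the separated molecules, by 1.8 kcal/mol, and at B3LYP-D3(BJ)/def2-SVP, in electronic energy, the SMD (solvation model based on density) continuum model of toluene in place of the gas phase raises the barrier, counted from the separated molecules, by 1.2 kcal/mol.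

Where does the step lead? The path shows a reaction energy of 2.8 kcal/mol at B3LYP-D3(BJ)/def2-SVP in the gas phase, in electronic energy, between the minima at the two ends of the path. It also shows a reaction energy of 3.0 kcal/mol at ωB97M-V/def2-TZVP//B3LYP-D3(BJ)/def2-SVP in the gas phase, in electronic energy, between the minima at the two ends of the path.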